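Bonds to track in `Fc1ccccc1[C:5]#[CH:8].C[B:9](C)[Cl:6]>>C[B:9](C)/[CH:8]=[C:5](/c1ccccc1F)[Cl:6]`: C8-B9 forms, C5-Cl6 forms, B9-Cl6 breaks. As drawn, from left to right, this step is a haloboration of an alkyne, boron and the halogen adding to one side over four centres. Reading the drawing: C8 is the terminal alkyne carbon and carries its hydrogen, C5 carries the ring with the fluorine, and B9 carries two methyl groups besides Cl6. On the right, B9 is bonded to C8 and Cl6 is bonded to C5. C8-C5 is drawn triple on the left and double on the right.

Questions for later me: how high is this step, and what do I mean when I write "the barrier"? There is one saddle point and there are several kinds of energy, so how far apart do the numbers land, and which way does each switch go? And where does the step end up?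

Baseline convention for everything below: unless something else is named, barriers are counted from the separated molecules and given in electronic energy, in the gas phase, at ωB97M-V/def2-TZVP//B3LYP-D3(BJ)/def2-SVP. On that convention the step has a 15.5 kcal/mol barrier at ωB97M-V/def2-TZVP//B3LYP-D3(BJ)/def2-SVP in the gas phase, in electronic energy, above the separated molecules.

Next on the ladder is zero-point energy. Here the same saddle point carries a 16.6 kcal/mol barrier at ωB97M-V/def2-TZVP//B3LYP-D3(BJ)/def2-SVP in the gas phase, in electronic energy with zero-point energy, above the separated molecules. Side note: at B3LYP-D3(BJ)/def2-SVP in the gas phase, electronic energy with zero-point energy in place of electronic energy raises the barrier, counted from the separated molecules, by 1.1 kcal/mol.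

With enthalpy the step has a 16.0 kcal/mol barrier at ωB97M-V/def2-TZVP//B3LYP-D3(BJ)/def2-SVP in the gas phase, in enthalpy, above the separated molecules. Same side note for this kind: at B3LYP-D3(BJ)/def2-SVP in the gas phase, enthalpy in place of electronic energy moves the barrier, counted from the separated molecules, by 0.5 kcal/mol: the two values count as about the same.

Now the free energy proper. The free energy of activation is the free-energy difference between the saddle point and its starting point, the quantity that enters the rate constant in transition state theory. The calculation assigns the step a 29.3 kcal/mol barrier at ωB97M-V/def2-TZVP//B3LYP-D3(BJ)/def2-SVP in the gas phase, in free energy (harmonic, 1 atm), above the separated molecules. Side note again: at B3LYP-D3(BJ)/def2-SVP in the gas phase, free energy (harmonic, 1 atm) in place of electronic energy raises the barrier, counted from the separated molecules, by 13.8 kcal/mol.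

Next switch, the low modes: the step carries a 30.1 kcal/mol barrier at ωB97M-V/def2-TZVP//B3LYP-D3(BJ)/def2-SVP in the gas phase, in free energy (low modes after Grimme, 1 atm), above the separated molecules.

Last switch, the standard state. With harmonic modes the step has a 27.4 kcal/mol barrier at ωB97M-V/def2-TZVP//B3LYP-D3(BJ)/def2-SVP in the gas phase, in free energy (harmonic, 1 M), above the separated molecules. With the low modes after Grimme it has a 28.2 kcal/mol barrier at ωB97M-V/def2-TZVP//B3LYP-D3(BJ)/def2-SVP in the gas phase, in free energy (low modes after Grimme, 1 M), above the separated molecules.

Where does the step lead? The step has a reaction energy of -5.7 kcal/mol at ωB97M-V/def2-TZVP//B3LYP-D3(BJ)/def2-SVP in the gas phase, in electronic energy, between the minima at the two ends of the path. The path shows a reaction energy of -6.3 kcal/mol at B3LYP-D3(BJ)/def2-SVP in the gas phase, in electronic energy, between the minima at the two ends of the path.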